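Problem. The step `C[C:4](C)=[C:9](C)[C@@:5](C)(N)[OH:6]>>C[C:4](C)([OH:6])/[C:9](C)=[C:5](/C)N` shifts a hydroxyl group from one terminus of a three-carbon unit to the other within a single molecule. How high is the barrier, and how long are the two carbon-oxygen contacts, C4-O6 and C5-O6, at the transition state? The convention of the answer is fixed as follows: what follows is electronic energy at B3LYP-D3/TZVP in the gas phase wherever nothing else is named, with each barrier counted from the reactant as the data set optimised it on its own. The RGD1 data set gives the energies, at B3LYP-D3/TZVP; ours, on the set's geometries, are the bond orders and charges, at B3LYP-D3(BJ)/def2-SVP; the set assigned the saddle point to this reaction with a trained classifier, and it reports no path followed from it at a DFT level.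

Solution. The structures are read as drawn. In the reactant `C[C:4](C)=[C:9](C)[C@@:5](C)(N)[OH:6]`, O6 is bonded to C5, and C5 also bears an amino group and a methyl group. C5 is joined by a single bond to C9, and C9 is joined by a double bond to C4, which carries two methyl groups. In the product `C/[C:5](N)=[C:9](\C)[C:4](C)(C)[OH:6]`, O6 is bonded to C4, and the double bond lies between C9 and C5, so the amino group stands on an alkene carbon. No bond to hydrogen changes. Between the two pictures C4-O6 forms and C5-O6 breaks, while C9-C4 drops to a single bond and C5-C9 rises to a double bond. The reacting atoms C4, C9, C5 and O6 make up a ring of four atoms at the transition state.

The next question is what kind of transition state such a ring allows. The forecaster reasoned that a hydroxyl shift over three carbons in one motion is orbitally awkward. It would therefore expect a strongly polarised arrangement, with a negatively charged oxygen bridging the two termini of an allyl unit that carries positive charge. The forecaster argued that the two methyl groups on C4 and the lone pair of the amino group on C5 should stabilise that positive charge and pull the barrier down. It also thought that the absence of a solvent to support charge separation should keep the barrier large.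

For the height of the barrier the calculation gives a barrier of 49.0 kcal/mol in electronic energy at B3LYP-D3/TZVP in the gas phase (above the reactant as the data set optimised it on its own). On the barrier: the blind forecast of 38.0 kcal/mol for the barrier in electronic energy at B3LYP-D3/TZVP in the gas phase (above the reactant as the data set optimised it on its own) lies 11.0 kcal/mol under the calculated value. The two sides of the step are compared by a reaction energy of -4.0 kcal/mol in electronic energy at B3LYP-D3/TZVP in the gas phase (between the molecules of the two sides, each as the data set optimised it on its own). For the back reaction the calculation gives a reverse barrier in electronic energy at B3LYP-D3/TZVP in the gas phase (above the product as the data set optimised it on its own) that comes to 53.0 kcal/mol.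

The geometry comes next. The forecaster expected both carbon-oxygen distances to be long and close to one another, with the oxygen roughly between the two termini. It reasoned that the amino group grips the breaking side more firmly and that the forming side is a tertiary centre, so that the breaking bond should be slightly the longer of the two. The calculated saddle point shows lengths of 2.37 Å for C4-O6 and 2.52 Å for C5-O6 at the transition state. On the forming bond: the forecast of 2.15 Å for C4-O6 is 0.22 Å shorter than the calculated value. On the breaking bond: the forecast of 2.25 Å for C5-O6 is 0.27 Å shorter than the calculated value.

The polarised picture can be set beside bond orders and charges; by bond order is meant the Wiberg bond order in the IAO basis, by charge the IAO charge, at B3LYP-D3(BJ)/def2-SVP on the data set's geometries. The calculation gives C4-O6 with a bond order of 0.24 at the transition state and C5-O6 with a bond order of 0.19. On how far each has come: C4-O6 has made 25% of its change in bond order, and C5-O6 has made 82% of its change in bond order. In the carbon frame the calculation finds C9-C4 with a bond order of 1.50 and C5-C9 with a bond order of 1.27. The charges at the three reacting termini are given as O6 with a charge of -0.90 e, C4 with a charge of 0.17 e and C5 with a charge of 0.26 e.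

Answer: a barrier of 49.0 kcal/mol in electronic energy at B3LYP-D3/TZVP in the gas phase (above the reactant as the data set optimised it on its own); C4-O6 at 2.37 Å and C5-O6 at 2.52 Å at the transition state.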